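I start with the drawing, and the reaction is `Clc1ccc([N:7]=[N+:8]=[N-:9])cc1.C[C:2](C=O)=[CH2:1]>>C[C@:2]1(C=O)[N:7](c2ccc(Cl)cc2)[N:8]=[N:9][CH2:1]1`. N7 carries the aryl group. C2 carries a methyl group and an aldehyde group, and C1 is a bare methylene end. Two bonds form: N7-C2 and N9-C1. The product holds a five-membered ring with N7, N8, N9, C1 and C2 in it. Now the one change. The second member swaps the 4-chlorophenyl group for a pentafluorophenyl group, as in `[N-:9]=[N+:8]=[N:7]c1c(F)c(F)c(F)c(F)c1F`. That group stands directly on N7, an atom that takes on a new bond.

What should the fluorines do? The forecaster reasoned that they would lower both frontier orbitals of the azide. It reasoned that the pairing of the azide's filled orbital with the alkene's empty one would weaken, and that the pairing with the azide as electrophilic partner would strengthen, though it mistook N7 for the electrophilic end, which in an azide is the terminal nitrogen, N9. The forecaster also reasoned that the ortho fluorines would twist the ring and reduce conjugation, and that the azide would then bend at a smaller cost. It expected a counterweight as well, with those ortho fluorines next to C2. The forecaster concluded that the pentafluorophenyl member should have the lower barrier, and it guessed a size for the gap.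

Energies are given in electronic energy at ωB97M-V/def2-TZVP//B3LYP-D3(BJ)/def2-SVP in the gas phase and a barrier is counted from the separated molecules, unless something else is named. Direction comes first: the blind forecast that the pentafluorophenyl member would have the lower barrier holds: the barrier in electronic energy above the separated molecules at ωB97M-V/def2-TZVP//B3LYP-D3(BJ)/def2-SVP in the gas phase for the 4-chlorophenyl member, 18.8 kcal/mol, is higher than that for the pentafluorophenyl member, 16.7 kcal/mol. The blind forecast of 1.5 kcal/mol for the gap by which the pentafluorophenyl member would lie below the other, both barriers taken in electronic energy above the separated molecules at ωB97M-V/def2-TZVP//B3LYP-D3(BJ)/def2-SVP in the gas phase, came out 0.6 kcal/mol too small, which counts as a hit. I carry one figure forward: the barrier in electronic energy above the separated molecules at ωB97M-V/def2-TZVP//B3LYP-D3(BJ)/def2-SVP in the gas phase of the pentafluorophenyl member lies 2.1 kcal/mol below that of the 4-chlorophenyl member.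

Now I go to the transition states. In each, the reacting atoms form a ring of five atoms, and the aldehyde's carbonyl group is s-trans to the reacting C1-C2 double bond. By bond order is meant the Wiberg bond order in the IAO basis, at B3LYP-D3(BJ)/def2-SVP. The changed group stands on N7. The bond to ask about next is N7-C2, and I set N9-C1 beside it. N7-C2 at the transition state of the 4-chlorophenyl member, 2.24 Å, is longer than N9-C1, 1.96 Å. N7-C2 at the transition state of the pentafluorophenyl member, 2.23 Å, is longer than N9-C1, 1.99 Å.

Which bond has come further in each member? At the transition state of the 4-chlorophenyl member, N7-C2 is less advanced than N9-C1. At the transition state of the pentafluorophenyl member, N9-C1 is further along than N7-C2. I commit to the side-by-side view: the two members are about the same in the N7-C2 distance, the N9-C1 distance, the mean share of their change in bond order that the two forming bonds have made and the synchronicity, all at the transition state. Where on the path do these saddle points sit? The transition state is early in both members.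

Next I go to the far end of the step. The reaction energy in electronic energy between the separate, relaxed molecules of the two sides at ωB97M-V/def2-TZVP//B3LYP-D3(BJ)/def2-SVP in the gas phase for the pentafluorophenyl member, -27.9 kcal/mol, is lower than that for the 4-chlorophenyl member, -26.3 kcal/mol. One check remains, with the energies from the geometry step. The barrier in electronic energy above the separated molecules at B3LYP-D3(BJ)/def2-SVP in the gas phase for the 4-chlorophenyl member, 12.0 kcal/mol, is higher than that for the pentafluorophenyl member, 9.8 kcal/mol.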